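Which bonds must be made and broken in `[CH:9]#[CH:1].C[BH:2]C>>C[B:2](C)[CH:9]=[CH2:1]`, and what does the calculation give for the barrier of this step? As drawn, from left to right, this step is a hydroboration of an alkyne by a free monomeric borane, boron and hydrogen adding to one side over four centres. C9-B2 and C1-H2 have to form, and B2-H2 breaks. The alkyne is ethyne, `[CH:9]#[CH:1]`: C9 and C1 are joined by a triple bond, and each carries one hydrogen. The borane is dimethylborane, `C[BH:2]C`: B2 bears two methyl groups and H2, and it has no formal charge. Ethyne is symmetric as drawn, so either carbon can take boron; the labels give that role to C9. The product is `C[B:2](C)[CH:9]=[CH2:1]`: C9 now bears boron and one hydrogen, C1 bears two hydrogens, and C9-C1 is a double bond. On geometries from B3LYP-D3(BJ)/def2-SVP throughout: electronic energies in the gas phase, with barriers from the separated molecules. From B3LYP-D3(BJ)/def2-SVP to ωB97M-V/def2-TZVP this step's barrier goes from 2.4 kcal/mol to 3.9 kcal/mol: by +1.5 kcal/mol. The class's own record, 67 steps computed alike: a median move of +1.5 kcal/mol, eight of ten from +1.0 kcal/mol to +2.9 kcal/mol: this step lies inside that span. In eight of ten or more of these steps the class's median, added to the barrier at B3LYP-D3(BJ)/def2-SVP, gave the barrier at ωB97M-V/def2-TZVP to within 1.4 kcal/mol: on a next step of the class computed alike allow for that much. This step's own barriers, 2.4 kcal/mol at B3LYP-D3(BJ)/def2-SVP and 3.9 kcal/mol at ωB97M-V/def2-TZVP, differ by 1.5 kcal/mol; adding the median gives 3.9 kcal/mol and leaves 0.0 kcal/mol: within the allowance. The 67 steps counted include this step.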